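Look first at `C/[N:2]=[N+:8](/C)[O-:3]` as drawn. N2 carries one methyl group, and N8 carries the other methyl group and the oxygen O3. N8 bears the formal positive charge and O3 the negative one. The partner, `[CH2:4]=[CH2:5]`, has only hydrogens on C4 and C5. What must happen? N2-C4 forms, O3-C5 forms, N2-N8 drops to a single bond and C4-C5 drops to a single bond. The ring that results, `C[N:2]1[CH2:4][CH2:5][O:3][N:8]1C`, has five atoms: N2, N8, O3, C5 and C4.

How high should the barrier be? The forecaster pictured an azoxy dipole adding across the double bond in one concerted step. It reasoned that N2 and O3 carried their reactivity largely as lone-pair density. The forecaster thought that disturbing the spread of the oxide charge would cost energy. The forecaster expected ethylene to offer little frontier-orbital help in either direction. And the energy of the whole step? The forecaster reasoned that turning two pi bonds into two new sigma bonds should release energy. It expected the weak adjacent nitrogen-oxygen and nitrogen-nitrogen single bonds of the ring to reduce that gain.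

Fix the convention now: unless something else is named, an energy here is an electronic energy at ωB97M-V/def2-TZVP on geometries from B3LYP-D3(BJ)/def2-SVP in the gas phase, and a barrier is counted from the separated molecules. For the saddle point, the calculation gives a barrier of 27.3 kcal/mol in electronic energy above the separated molecules at ωB97M-V/def2-TZVP//B3LYP-D3(BJ)/def2-SVP in the gas phase. The blind forecast of 26.0 kcal/mol for the barrier in electronic energy above the separated molecules at ωB97M-V/def2-TZVP//B3LYP-D3(BJ)/def2-SVP in the gas phase came out 1.3 kcal/mol too low, which counts as a hit. The step as a whole comes with a reaction energy in electronic energy between the separate, relaxed molecules of the two sides at ωB97M-V/def2-TZVP//B3LYP-D3(BJ)/def2-SVP in the gas phase that comes to -16.8 kcal/mol. The blind forecast of -18.0 kcal/mol for the reaction energy in electronic energy between the separate, relaxed molecules of the two sides at ωB97M-V/def2-TZVP//B3LYP-D3(BJ)/def2-SVP in the gas phase came out 1.2 kcal/mol too low, which counts as a hit.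

Is that the only number you can quote for this barrier? Take the zero-point energy next: there you have a barrier of 29.3 kcal/mol in electronic energy with zero-point energy above the separated molecules at ωB97M-V/def2-TZVP//B3LYP-D3(BJ)/def2-SVP in the gas phase. Enthalpy gives a barrier of 28.0 kcal/mol in enthalpy above the separated molecules at ωB97M-V/def2-TZVP//B3LYP-D3(BJ)/def2-SVP in the gas phase. The free energy of activation is the gap in free energy between the saddle point and its starting point, the quantity that enters a rate. The harmonic treatment yields a barrier of 40.9 kcal/mol in free energy (harmonic, 1 atm) above the separated molecules at ωB97M-V/def2-TZVP//B3LYP-D3(BJ)/def2-SVP in the gas phase. Grimme's treatment of the low modes yields a barrier of 40.9 kcal/mol in free energy (low modes after Grimme, 1 atm) above the separated molecules at ωB97M-V/def2-TZVP//B3LYP-D3(BJ)/def2-SVP in the gas phase. Change the standard state and you read a barrier of 39.0 kcal/mol in free energy (low modes after Grimme, 1 M) above the separated molecules at ωB97M-V/def2-TZVP//B3LYP-D3(BJ)/def2-SVP in the gas phase. Its harmonic counterpart is a barrier of 39.0 kcal/mol in free energy (harmonic, 1 M) above the separated molecules at ωB97M-V/def2-TZVP//B3LYP-D3(BJ)/def2-SVP in the gas phase.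

Where does the count begin? There is a second zero you can choose. Counting from there, the calculation has a barrier of 30.4 kcal/mol in electronic energy above the complex of the two partners at ωB97M-V/def2-TZVP//B3LYP-D3(BJ)/def2-SVP in the gas phase. With low modes after Grimme, that zero gives a barrier of 33.9 kcal/mol in free energy (low modes after Grimme, 1 atm) above the complex of the two partners at ωB97M-V/def2-TZVP//B3LYP-D3(BJ)/def2-SVP in the gas phase. How far apart do the two zeros lie? Counted from the complex of the two partners the barrier in electronic energy at B3LYP-D3(BJ)/def2-SVP in the gas phase is 5.3 kcal/mol higher than counted from the separated molecules. The depth of the complex is no sharp number here: in a double-zeta basis close partners borrow each other's basis functions, and that lowers both the complex and the transition state by a few kcal/mol against the separated molecules.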